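`C[C:7](=[CH2:1])[CH-:4][N+:5]#[C:8]C1CCCC1`

A cyclopentyl group sits on C8, a methyl group on C7 and one hydrogen on C4 in the reaction `C[C:7](=[CH2:1])[CH-:4][N+:5]#[C:8]C1CCCC1>>C[C:7]1=[CH:4][N:5]=[C:8](C2CCCC2)[CH2:1]1`. As drawn, from left to right, this step is a 1,5-electrocyclisation of a C-vinyl nitrile ylide. The reactant holds an open chain of five labelled atoms: the methylene end C1 is double-bonded to C7, C7 is singly bonded to C4, C4 is singly bonded to N5, and N5 is triple-bonded to C8. Formal charges stand on two neighbouring atoms of this chain, minus on C4 and plus on N5, and the molecule is neutral overall. The chain ends, C1 and C8, are the atoms that must join. C8-C1 forms and closes the ring. C7-C1 drops to a single bond, while C4-C7 rises to a double bond. C8-N5, drawn triple in the reactant, becomes a double bond. The product is a five-membered ring of four carbons and one nitrogen, in which C1 is a methylene group between C7 and C8 and all atoms are formally uncharged. Both barriers are electronic energies in the gas phase, counted from the reactant at its lowest located minimum, on geometries from B3LYP-D3(BJ)/def2-SVP. At M06-2X/def2-TZVP this step's barrier is 14.0 kcal/mol, at ωB97M-V/def2-TZVP 11.0 kcal/mol: a move by -3.0 kcal/mol. For that change the class's median is -3.0 kcal/mol over 145 steps computed alike; eight of ten lie between -3.4 kcal/mol and -2.6 kcal/mol; this step lies inside that span. Add the class's median to a barrier at M06-2X/def2-TZVP: in eight of ten or more of these steps the sum lay within 0.4 kcal/mol of the barrier at ωB97M-V/def2-TZVP; on a next step of the class allow for as much. This step's own barriers, 14.0 kcal/mol at M06-2X/def2-TZVP and 11.0 kcal/mol at ωB97M-V/def2-TZVP, differ by 3.0 kcal/mol; counting the median in, the sum is 11.0 kcal/mol, the distance 0.0 kcal/mol: within the allowance. The 145 steps counted include this step.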